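Start with the groups on the reacting atoms. In `c1ccc([C:8]#[N+:4][CH2-:5])cc1` a phenyl ring stands on C8, C8 is triply bonded to N4, and N4 carries the methylene end C5; the formal charges are plus on N4 and minus on C5. In `CC(C)[C:1]#[CH:2]` an isopropyl group stands on C1, and its neighbour C2 carries a single hydrogen. What do you get when you join them? Here is the step as drawn: `c1ccc([C:8]#[N+:4][CH2-:5])cc1.CC(C)[C:1]#[CH:2]>>CC(C)[C:1]1=[CH:2][C:8](c2ccccc2)=[N:4][CH2:5]1`. The step drawn here, read from left to right, is a 1,3-dipolar cycloaddition of a nitrile ylide to an alkyne. Two bonds form, C8-C2 and C5-C1. So the phenyl-bearing carbon meets the hydrogen-bearing end of the triple bond, and the methylene end meets the carbon with the isopropyl group. The product holds a five-membered ring. Walk round it and you pass C1, C2, C8, N4 and C5, with the isopropyl group still on C1 and the phenyl ring still on C8.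

Now to the energy. You will often hear "the barrier" said as if one saddle point had one number. Does it? From which point do you count the climb? And what happens to the number when you change the method and keep the structures? Let us fix the terms: the level is ωB97M-V/def2-TZVP//B3LYP-D3(BJ)/def2-SVP in the gas phase, the energies are given in electronic energy and a barrier is counted from the separated molecules, unless something else is named. For the saddle point of this step, the calculation finds a barrier of 9.9 kcal/mol at ωB97M-V/def2-TZVP//B3LYP-D3(BJ)/def2-SVP in the gas phase, in electronic energy, above the separated molecules.

Two partners offer you a second starting point, the complex that they form. Start there and the same saddle point stands at a barrier of 13.1 kcal/mol at ωB97M-V/def2-TZVP//B3LYP-D3(BJ)/def2-SVP in the gas phase, in electronic energy, above the complex of the two partners. How far apart do the two zeros lie on the level of the geometry? Counted from the complex of the two partners the barrier in electronic energy at B3LYP-D3(BJ)/def2-SVP in the gas phase is 4.2 kcal/mol higher than counted from the separated molecules. The depth of the complex is no sharp number here: in a double-zeta basis close partners borrow each other's basis functions, and that lowers both the complex and the transition state by a few kcal/mol against the separated molecules.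

Let us go back to the separated molecules and turn to the method. What do the other levels give you? Level after level on the same structures (the saddle point and the minima on both sides, from B3LYP-D3(BJ)/def2-SVP), the barrier in electronic energy above the separated molecules in the gas phase reads 7.0 kcal/mol at B3LYP-D3(BJ)/def2-SVP, 9.8 kcal/mol at M06-2X/6-311+G(d,p), 10.5 kcal/mol at M06-2X/def2-TZVP, 10.9 kcal/mol at ωB97X-D/def2-TZVP and 9.9 kcal/mol at ωB97M-V/def2-TZVP. Now take the shifts one at a time, each against the level of the geometry. Here is the first: in electronic energy in the gas phase, the change from B3LYP-D3(BJ)/def2-SVP to M06-2X/6-311+G(d,p)//B3LYP-D3(BJ)/def2-SVP raises the barrier, counted from the separated molecules, by 2.8 kcal/mol. Here is the second: in electronic energy in the gas phase, the change from B3LYP-D3(BJ)/def2-SVP to M06-2X/def2-TZVP//B3LYP-D3(BJ)/def2-SVP raises the barrier, counted from the separated molecules, by 3.5 kcal/mol. And the third: in electronic energy in the gas phase, the change from B3LYP-D3(BJ)/def2-SVP to ωB97X-D/def2-TZVP//B3LYP-D3(BJ)/def2-SVP raises the barrier, counted from the separated molecules, by 3.9 kcal/mol.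

Where does the step lead you, once the ring is closed? The path ends with a -92.9 kcal/mol reaction energy at ωB97M-V/def2-TZVP//B3LYP-D3(BJ)/def2-SVP in the gas phase, in electronic energy, between the minima at the two ends of the path. The same path has a -89.2 kcal/mol reaction energy at B3LYP-D3(BJ)/def2-SVP in the gas phase, in electronic energy, between the minima at the two ends of the path.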